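What could the forecaster see? The structures as drawn and the bonds that change, and no number of any kind. The reaction as drawn is `C[N:6]=[N+:8]=[N-:3].Brc1ccc([C:5]#[CH:4])cc1>>C[n:6]1[n:8][n:3][c:5](-c2ccc(Br)cc2)[cH:4]1`.

As drawn, from left to right, this step is a 1,3-dipolar cycloaddition of an azide to an alkyne.

Partner A is `C[N:6]=[N+:8]=[N-:3]`, which bears N3, N6 and N8, and partner B is `[CH:4]#[C:5]c1ccc(Br)cc1`, which bears C4 and C5. The azide chain runs from N6 through N8 to N3, and N6 carries the methyl group. The alkyne has a hydrogen on C4 and the bromophenyl group on C5. Two new bonds form, N6-C4 and N3-C5, and they close a five-membered ring.

What shape should the transition state have? The forecaster reasoned that the bromophenyl group would make C5 the more encumbered carbon and C4 the better site for bonding. It thought the methyl group would make N6 slightly more nucleophilic. The forecaster concluded that N6-C4 should be the shorter of the two new bonds and that N3-C5 should be the longer. Both distances were expected to stay long, and the forecaster judged that the transition state should be early.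

How high should the barrier be? The forecaster assumed that neither partner would be electronically activated. It expected the alkyne to give up its linearity and the azide to bend on the way to the transition state. The forecaster also pictured a cost from the aryl group meeting the methyl group (mistakenly, as the two sit on non-adjacent atoms of the forming ring and do not meet), and it set its estimate for the barrier on those grounds.

Now the calculation, and the two new bonds at the saddle point. The optimised structure has N6-C4 at 2.14 Å at the transition state, and the forecast of 2.15 Å for N6-C4 was 0.01 Å too long, which counts as a hit. For the other new bond the calculation gives N3-C5 at 2.28 Å, and the forecast of 2.35 Å for N3-C5 was 0.07 Å too long, which counts as a hit. N3-C5 at the transition state, 2.28 Å, is longer than N6-C4, 2.14 Å. The finished ring has N6-C4 at 1.36 Å at the product end of the path and N3-C5 at 1.37 Å.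

How far have the electrons moved at that point? Bond orders are Wiberg bond orders in the IAO basis and charges are IAO charges, at B3LYP-D3(BJ)/def2-SVP. The new bonds show a bond order of 0.29 for N6-C4 at the transition state and a bond order of 0.26 for N3-C5. The bonds already present in the two partners stand at a bond order of 1.46 for N6-N8, a bond order of 2.14 for N8-N3 and a bond order of 2.49 for C4-C5. N6-C4 has covered 23% of the way to its product bond order, and N3-C5 has covered 20% of the way to its product bond order. On average the two forming bonds stand at 21% of their change in bond order. The calculation also reports a synchronicity of 0.92 at the transition state. N6-C4 and N3-C5 are about equally far along at the transition state.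

Where on the path does this structure stand? The blind forecast that the transition state would be early holds: this is an early transition state. The path has a single stage.

Does charge pass between the partners on the way there? Partner A has given up 0.03 e of charge at the transition state, and partner B has taken up 0.03 e of charge at the transition state.

Which pair of frontier orbitals lies closer? The gap from the HOMO of partner A to the LUMO of partner B at B3LYP-D3(BJ)/def2-SVP, 5.6 eV, and the gap from the HOMO of partner B to the LUMO of partner A at B3LYP-D3(BJ)/def2-SVP, 5.8 eV, are about the same.

What remains is the energy of the step. Here the level is ωB97M-V/def2-TZVP//B3LYP-D3(BJ)/def2-SVP in the gas phase, energies are told in electronic energy and a barrier is measured from the separated molecules, save where something else is named. Between its two ends lies a -76.3 kcal/mol reaction energy in electronic energy between the separate, relaxed molecules of the two sides at ωB97M-V/def2-TZVP//B3LYP-D3(BJ)/def2-SVP in the gas phase.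

What does it take to bring the partners into their transition-state shapes? The electronic distortion energy of partner A at B3LYP-D3(BJ)/def2-SVP in the gas phase, 16.9 kcal/mol, is larger than that of partner B, 9.2 kcal/mol. Against this stands an electronic interaction energy of -11.4 kcal/mol between the two distorted partners at the transition state at B3LYP-D3(BJ)/def2-SVP in the gas phase. The 16.9 kcal/mol of electronic energy to distort partner A, the 9.2 kcal/mol of electronic energy to distort partner B and the electronic interaction energy of -11.4 kcal/mol between them add up to the barrier of 14.7 kcal/mol in electronic energy above the separated molecules at B3LYP-D3(BJ)/def2-SVP in the gas phase.

And the height of the climb at the reference level? The calculation arrives at a barrier that comes to 20.2 kcal/mol in electronic energy above the separated molecules at ωB97M-V/def2-TZVP//B3LYP-D3(BJ)/def2-SVP in the gas phase. The blind forecast of 26.0 kcal/mol for the barrier in electronic energy above the separated molecules at ωB97M-V/def2-TZVP//B3LYP-D3(BJ)/def2-SVP in the gas phase was 5.8 kcal/mol too high.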